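Look at the reaction as drawn, read from left to right: `C[Se@@:1](=[O:5])[CH2:4]/[CH:6]=[CH:7]/C1CCCC1>>C[Se:1][O:5][C@@H:7](C1CCCC1)[CH:6]=[CH2:4]`. What sits on the atoms that react? Se1 carries a methyl group, O5 through a double bond, and the methylene carbon C4. C4 stands next to the alkene carbon C6, and the other alkene carbon, C7, bears a cyclopentyl group and one hydrogen. As drawn, from left to right, this step is a [2,3]-sigmatropic rearrangement of an allylic sulfoxide or selenoxide (the Mislow-Evans type). What is the molecule on the left, then? It is an allylic selenoxide, with Se1 drawn as a stereocentre and a trans double bond between C6 and C7. And on the right? You have `[CH2:4]=[CH:6][C@@H:7]([O:5][Se:1]C)C1CCCC1`, a selenenate ester: O5 bridges Se1 and C7, and C7 carries a terminal vinyl group made up of C6 and C4. Which bonds are new, and which are gone? C7-O5 forms and C4-Se1 breaks. As drawn, C6-C4 rises to a double bond, C7-C6 drops to a single bond, and Se1-O5 drops to a single bond. C7, with its hydrogen, cyclopentyl group, O5 and C6, is drawn as a stereocentre in the product. At the transition state the reacting atoms form a ring of five atoms.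

The energies are electronic, in the gas phase; one set of geometries, optimised at B3LYP-D3(BJ)/def2-SVP, serves both levels; reaction energies are differences between the reactant and the product, each at its lowest located minimum. The reaction energy of this step is -18.1 kcal/mol at B3LYP-D3(BJ)/def2-SVP, -15.7 kcal/mol at ωB97M-V/def2-TZVP; that is a shift of +2.4 kcal/mol. Over 139 counted steps of this class, the shift has a median of +8.8 kcal/mol, eight of ten from +2.1 kcal/mol to +10.7 kcal/mol; among those counted, this step lies inside that span. For a further step of this class, the class's rule gives its reaction energy at ωB97M-V/def2-TZVP as the one at B3LYP-D3(BJ)/def2-SVP plus 8.8 kcal/mol, usually to within 6.7 kcal/mol, that span's farthest reach from its median; the margin tells how well the one level can stand in for the other in this class, not how accurate either is. This step by the rule: -18.1 kcal/mol plus 8.8 kcal/mol comes to -9.3 kcal/mol; the value computed at ωB97M-V/def2-TZVP is -15.7 kcal/mol; the difference, 6.4 kcal/mol, is inside the margin.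

How often such an estimate holds was counted on some computed cases of the class; for further cases it may hold less often.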